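The phenyl member: `C/[N:6]=[N+:5](\C)[N-:7]c1ccccc1.Cl[C:4]#[CH:9]>>C[N:6]1[N:5](C)[N:7](c2ccccc2)[CH:9]=[C:4]1Cl`

The 3-fluorophenyl member: `C/[N:6]=[N+:5](\C)[N-:7]c1cccc(F)c1.Cl[C:4]#[CH:9]>>C[N:6]1[N:5](C)[N:7](c2cccc(F)c2)[CH:9]=[C:4]1Cl`

The two reactions shown share their class: either one, taken from left to right as drawn, is a 1,3-dipolar cycloaddition of an azimine to an alkyne.

Same in both reactions: the partner is chloroacetylene, with chlorine on C4 and hydrogen on C9, and the azimine has its three nitrogens in a chain, N6, N5, N7, with a methyl group on N6 and another on N5. Left-hand side of each: two separate molecules. In the azimine, N5 carries a formal plus charge and N7 a formal minus charge. Right-hand side of each: one molecule, a five-membered ring of N6, N5, N7, C9 and C4, with no formal charges left. Two bonds form and are new on the right: N6-C4 and N7-C9. No pair of atoms bonded on the left ends up unbonded on the right. What goes is multiple-bond character: N6-N5, drawn double on the left, drops to a single bond, and C4-C9, drawn triple on the left, is a double bond in the ring.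

The one changed group is the one on N7: phenyl in the phenyl member, 3-fluorophenyl in the 3-fluorophenyl member. On the left-hand side it sits on the negatively charged N7. On the right-hand side it sits on ring atom N7, bonded to C9. So the aromatic ring is attached directly to an atom whose bonds change. The fluorine is further off, on a ring carbon meta to the carbon attached to N7, on both sides.

Right-hand side less left-hand side, taken between the separate, relaxed molecules of the two sides: that is either member's reaction energy; two reaction energies within 1.0 kcal/mol of each other are too close to call; otherwise the more negative one is named as the lower; gas phase and electronic energy are common to the four reaction energies; structures are not part of the comparison: reactants and products are those optimised at B3LYP-D3(BJ)/def2-SVP for both levels.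

The phenyl member's reaction energy at M06-2X/def2-TZVP amounts to -59.5 kcal/mol, the 3-fluorophenyl member's to -68.2 kcal/mol; the 3-fluorophenyl member's reaction energy is the lower of the two, by 8.7 kcal/mol.

At ωB97M-V/def2-TZVP, -63.2 kcal/mol is computed as the reaction energy of the phenyl member, -71.7 kcal/mol as that of the 3-fluorophenyl member: the 3-fluorophenyl member is lower in reaction energy by 8.5 kcal/mol.

The difference, the 3-fluorophenyl member's reaction energy less the phenyl member's, is what a formal exchange would cost or give: the 3-fluorophenyl member's reaction forwards together with the phenyl member's backwards.

The shifts from M06-2X/def2-TZVP to ωB97M-V/def2-TZVP are -3.7 kcal/mol (the phenyl member) and -3.5 kcal/mol (the 3-fluorophenyl member); that takes the difference from -8.7 kcal/mol to -8.5 kcal/mol: a change of 0.2 kcal/mol.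

For this class the count runs over 590 pairs, which draw on 390 reactions: a reaction energy shifts by 2.8 kcal/mol in the median, a difference by 0.3 kcal/mol (sizes only); eight in ten differences change by 0.7 kcal/mol at most; of 488 pairs with a lower member at M06-2X/def2-TZVP, that member is still the lower at ωB97M-V/def2-TZVP in 459, the other one in none, and the call is too close in 29; this pair was itself counted for the class.

For a pair of the class that was not counted, take the difference as it stands at M06-2X/def2-TZVP and use that value at ωB97M-V/def2-TZVP: eight pairs out of ten stay within 0.7 kcal/mol; of the 488 ranked pairs the ranking survives in 459; single reaction energies are shifted at least twice as much, 2.8 kcal/mol against 0.3 kcal/mol in the median; the counts compare one setting with the other and give no verdict on either level.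

Carried over unchanged, this pair's difference would be off by 0.2 kcal/mol, within the 0.7 kcal/mol allowed; the ranking is the same both times: the 3-fluorophenyl member lies lower at M06-2X/def2-TZVP and at ωB97M-V/def2-TZVP.

How often such an estimate holds was counted on some computed cases of the class; for further cases it may hold less often.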